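Which neighbouring carbon does the silyl group move to on this ring, and how high is the barrier each way?

Let us start with the drawing, `C[Si](C)(C)[C:4]1=[CH:9][CH:8]=[CH:7][C@@H:6]1[SiH3:2]`. It is a ring of five carbons. C6 is the one saturated ring carbon, and it carries one hydrogen and the silyl group, whose silicon is Si2. C6 has two ring neighbours. On one side stands C4, which carries the trimethylsilyl group and is joined to C9 by a double bond. On the other side stands C7, which carries a hydrogen and is joined to C8 by a double bond. A single bond joins C8 and C9. Each neighbour of C6 is a place Si2 can go, and that gives us the fork.

Take path 1 to begin with: `C[Si](C)(C)[C:4]1=[CH:9][CH:8]=[CH:7][C@@H:6]1[SiH3:2]>>C[Si](C)(C)[C:4]1=[CH:6][C@@H:7]([SiH3:2])[CH:8]=[CH:9]1`. Here Si2-C7 forms and Si2-C6 breaks. C6-C4 and C8-C9 rise to double bonds, and C7-C8 and C9-C4 drop to single bonds. The saturated carbon is now C7, which holds the silyl group, and the trimethylsilyl group stays on C4.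

Path 2 is `C[Si](C)(C)[C:4]1=[CH:9][CH:8]=[CH:7][C@@H:6]1[SiH3:2]>>C[Si](C)(C)[C@@:4]1([SiH3:2])[CH:9]=[CH:8][CH:7]=[CH:6]1`. Here Si2-C4 forms and again Si2-C6 breaks. C6-C7 and C9-C8 rise to double bonds, and C4-C9 and C8-C7 drop to single bonds. The saturated carbon is now C4, which holds both silicon groups.

What could one say from these structures alone? The forecaster pictured a bridged arrangement on both paths. It reasoned that the silicon would carry positive character and the ring negative character. The forecaster reasoned that the trimethylsilyl group would help on both paths and that electronic effects would roughly cancel. The forecaster thought that the two silicon centres would press on each other at C4 on path 2. It reasoned that the new quaternary centre at C4 would cost angle distortion as well. The forecaster expected that path 1 would have the lower barrier. It guessed a size for the gap as well.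

What follows is electronic energy at ωB97M-V/def2-TZVP on geometries from B3LYP-D3(BJ)/def2-SVP in the gas phase wherever nothing else is named, with each barrier counted from the reactant at its lowest located minimum. On the barriers of the two paths, the blind forecast that path 1 would have the lower barrier does not hold: the barrier in electronic energy above the reactant at its lowest located minimum at ωB97M-V/def2-TZVP//B3LYP-D3(BJ)/def2-SVP in the gas phase on path 1, 12.6 kcal/mol, is higher than that on path 2, 10.4 kcal/mol. The blind forecast of 2.5 kcal/mol for the gap by which path 1 would lie below the other, both barriers taken in electronic energy above the reactant at its lowest located minimum at ωB97M-V/def2-TZVP//B3LYP-D3(BJ)/def2-SVP in the gas phase, came out 4.7 kcal/mol too large.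

Now let us walk up to each saddle point. Charges are IAO charges and bond orders are Wiberg bond orders in the IAO basis, at B3LYP-D3(BJ)/def2-SVP. The transition state is central in both paths. Look next at the carbon that receives the silicon on each path. Path 1 has C7 with a charge of -0.25 e at the transition state of path 1, and path 2 has C4 with a charge of -0.37 e at the transition state of path 2.

Let us put the two paths next to each other. Path 2 is favoured over path 1, of the paths computed: the barrier in electronic energy above the reactant at its lowest located minimum at ωB97M-V/def2-TZVP//B3LYP-D3(BJ)/def2-SVP in the gas phase of path 1 lies 2.2 kcal/mol above that of path 2.

Which features of the two transition states can we compare? The two paths are about the same in the charge on Si2, the charge on C6 and the synchronicity, all at the transition state. The progress of the changing bonds is a separate question, and there the mean share of their change in bond order that the two forming and breaking bonds have made at the transition state of path 2, 45%, is smaller than that at the transition state of path 1, 52%.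

Now turn from the saddle points to the products at the end of each path. For these two structures, the reaction energy in electronic energy between the separate, relaxed molecules of the two sides at ωB97M-V/def2-TZVP//B3LYP-D3(BJ)/def2-SVP in the gas phase on path 1, 0.8 kcal/mol, is higher than that on path 2, -4.4 kcal/mol.

Finally, take a second look at the two barriers: the barrier in electronic energy above the reactant at its lowest located minimum at B3LYP-D3(BJ)/def2-SVP in the gas phase on path 2, 12.5 kcal/mol, is lower than that on path 1, 14.5 kcal/mol.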